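`CC(C)/[CH:4]=[S+:1]/[O-:8].C[C:5](C)=[CH:6]C(F)F`

Note to self, start with the ring: five atoms, C4, S1, O8, C6 and C5, and every bond that matters here lies in it. The reaction as drawn is `CC(C)/[CH:4]=[S+:1]/[O-:8].C[C:5](C)=[CH:6]C(F)F>>CC(C)[C@@H:4]1[S:1][O:8][C@H:6](C(F)F)[C:5]1(C)C`.

The step drawn here, read from left to right, is a 1,3-dipolar cycloaddition of a sulfine (a thiocarbonyl oxide) to an alkene.

Reading the left side: C4 carries the isopropyl group and a double bond to S1. S1 has the formal plus charge, and O8 on it has the formal minus. In the other partner, C5 carries two methyl groups and a double bond to C6, and C6 carries the difluoromethyl group. The new bonds are C4-C5 and O8-C6. C4-S1 drops to a single bond, and so does C5-C6. The right side is a saturated five-membered ring with no formal charges, and the transition state on this path is the endo one.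

Now the questions for this one saddle point. How high is the barrier? Which kind of energy is being quoted, and how far does each kind place it from the bare electronic number? From which starting point is it counted?

Convention for these notes: the level is ωB97M-V/def2-TZVP//B3LYP-D3(BJ)/def2-SVP in the gas phase and the energies are given in electronic energy, unless something else is named; a barrier is counted from the separated molecules.

On that footing, the calculation puts the step at a barrier of 21.7 kcal/mol in electronic energy above the separated molecules at ωB97M-V/def2-TZVP//B3LYP-D3(BJ)/def2-SVP in the gas phase.

Now through the kinds of energy, one at a time. Zero-point energy is the vibrational energy that a molecule holds even in its lowest vibrational state. With that term included, the step has a barrier of 23.5 kcal/mol in electronic energy with zero-point energy above the separated molecules at ωB97M-V/def2-TZVP//B3LYP-D3(BJ)/def2-SVP in the gas phase. Enthalpy comes next, and there the saddle point stands at a barrier of 22.6 kcal/mol in enthalpy above the separated molecules at ωB97M-V/def2-TZVP//B3LYP-D3(BJ)/def2-SVP in the gas phase. Free energy brings a barrier of 38.1 kcal/mol in free energy (harmonic, 1 atm) above the separated molecules at ωB97M-V/def2-TZVP//B3LYP-D3(BJ)/def2-SVP in the gas phase. Switching the treatment of the low modes brings a barrier of 38.4 kcal/mol in free energy (low modes after Grimme, 1 atm) above the separated molecules at ωB97M-V/def2-TZVP//B3LYP-D3(BJ)/def2-SVP in the gas phase. The standard state is the last switch, and the harmonic treatment then comes to a barrier of 36.2 kcal/mol in free energy (harmonic, 1 M) above the separated molecules at ωB97M-V/def2-TZVP//B3LYP-D3(BJ)/def2-SVP in the gas phase. The low-mode treatment on that same standard state comes to a barrier of 36.5 kcal/mol in free energy (low modes after Grimme, 1 M) above the separated molecules at ωB97M-V/def2-TZVP//B3LYP-D3(BJ)/def2-SVP in the gas phase.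

Counted with the two partners already together, the computed saddle point has a barrier of 26.8 kcal/mol in electronic energy above the complex of the two partners at ωB97M-V/def2-TZVP//B3LYP-D3(BJ)/def2-SVP in the gas phase. Its free-energy counterpart is a barrier of 32.3 kcal/mol in free energy (harmonic, 1 M) above the complex of the two partners at ωB97M-V/def2-TZVP//B3LYP-D3(BJ)/def2-SVP in the gas phase.

How far apart do the two zeros lie? Counted from the complex of the two partners the barrier in electronic energy at B3LYP-D3(BJ)/def2-SVP in the gas phase is 8.6 kcal/mol higher than counted from the separated molecules. Keep basis-set superposition in mind: with a double-zeta basis, partners that sit close use each other's basis functions, so the complex and the saddle point both come out a few kcal/mol too low relative to the separated molecules.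

Last, the far end of the path, where the ring is closed. The step has a -24.6 kcal/mol reaction energy in electronic energy between the minima at the two ends of the path at ωB97M-V/def2-TZVP//B3LYP-D3(BJ)/def2-SVP in the gas phase. The step shows a -30.8 kcal/mol reaction energy in electronic energy between the minima at the two ends of the path at B3LYP-D3(BJ)/def2-SVP in the gas phase.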